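`COC(=O)[CH-:5][S@@+:8](C)[CH2:9][C:1](c1ccco1)=[CH2:6]>>COC(=O)[C@@H:5]([CH2:6][C:1](c1ccco1)=[CH2:9])[S:8]C`

`COC(=O)[CH-:5][S@@+:8](C)[CH2:9][C:1](OC)=[CH2:6]>>COC(=O)[C@@H:5]([CH2:6][C:1](OC)=[CH2:9])[S:8]C`

One class holds both reactions shown: taken from left to right as drawn, either one is a [2,3]-sigmatropic rearrangement of an allylic sulfonium or ammonium ylide.

One thing differs between the two drawings: the group on C1, which is a 2-furyl ring in the 2-furyl member, attached through a ring carbon, and a methoxy group in the methoxy member, attached through its oxygen. The rest of this note goes for both members. Left-hand side: a sulfur ylide, with a formal plus on S8 and a formal minus on C5. S8 carries a methyl group, C5 and C9; C5 carries the ester group and one hydrogen. C6 is a terminal methylene, double-bonded to C1, and C9 is a methylene sitting between C1 and S8. Right-hand side: a neutral sulfide, with both formal charges gone. S8 now has just its methyl group and C5, and C9 is the terminal methylene. The right-hand side has a new bond, C6-C5, and C9-S8 is lost. C1-C9 rises to a double bond, and C6-C1 drops to a single bond. The stereocentre as drawn is S8 on the left and C5 on the right. The changed group therefore sits directly on an atom whose bonds change, on each side. C1 is the middle carbon of the chain C6, C1, C9. On the left it is separated from S8 by C9 alone; on the right it is separated from C5 by C6 alone.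

Reaction energies are ranked with their signs, the more negative being the lower, and not ranked at 1.0 kcal/mol or less apart; reactants and products keep the structures optimised at B3LYP-D3(BJ)/def2-SVP, at whichever level their energy is computed; either member's reaction energy is a difference between the reactant and the product, each at its lowest located minimum: right-hand side less left-hand side; only the level changes; the reaction energies stay electronic and in the gas phase.

At B3LYP-D3(BJ)/def2-SVP the reaction energy of the 2-furyl member is -35.3 kcal/mol and that of the methoxy member -38.5 kcal/mol; the methoxy member's reaction energy is the lower of the two, by 3.2 kcal/mol.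

For the reaction energy at ωB97M-V/def2-TZVP the calculation returns -33.2 kcal/mol for the 2-furyl member and -35.6 kcal/mol for the methoxy member; the difference comes to 2.4 kcal/mol, and the lower value belongs to the methoxy member.

On paper, the methoxy member's reaction forwards and the 2-furyl member's backwards add up to an exchange, whose energy is the methoxy member's reaction energy less the 2-furyl member's.

Between B3LYP-D3(BJ)/def2-SVP and ωB97M-V/def2-TZVP the shifts in reaction energy are +2.1 kcal/mol for the 2-furyl member, +2.9 kcal/mol for the methoxy member: the difference goes from -3.2 kcal/mol to -2.4 kcal/mol, a change of 0.8 kcal/mol.

From 41 reactions of this class 32 pairs were formed and counted: the median sizes are 1.3 kcal/mol for the shift of a reaction energy and 0.5 kcal/mol for the change of a difference; in eight pairs out of ten the change stays at 2.0 kcal/mol or less; a lower member is named at B3LYP-D3(BJ)/def2-SVP in 12 pairs; at ωB97M-V/def2-TZVP that member stays lower in 11, gives way in none, and the call is too close in 1; the pairs counted for the class include this pair.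

For one more pair from the class, the difference at B3LYP-D3(BJ)/def2-SVP is kept as the estimate at ωB97M-V/def2-TZVP, with 2.0 kcal/mol either way covering eight cases out of ten; the ranking is kept in 11 of 12 ranked pairs; for a single reaction energy the median shift is 1.3 kcal/mol: at least twice a difference's 0.5 kcal/mol; the accuracy of either level is not what these counts test.

Carried over unchanged, this pair's difference would be off by 0.8 kcal/mol, within the 2.0 kcal/mol allowed; and the methoxy member keeps the lower reaction energy from B3LYP-D3(BJ)/def2-SVP to ωB97M-V/def2-TZVP.

How often such an estimate holds was counted on some computed cases of the class; for further cases it may hold less often.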